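How close can somebody get to the barrier and the transition state of this step by looking at the structures alone?

Let us go slowly, and start with what the forecaster had in front of it. It could see the structures and the bonds that change. It could see no number of the calculation, neither an energy nor a length. The reaction as drawn is `O=C1CCC[CH:8]=[C:5]1F.FC(F)(F)[C:2](=[O:6])[O:10][OH:1]>>O=C1CCC[C@@H:8]2[C@@:5]1(F)[O:1]2.FC(F)(F)[C:2]([OH:6])=[O:10]`. The step drawn here, read from left to right, is an epoxidation of an alkene by a peracid (the Prilezhaev reaction). Partner A is `O=C1CCC[CH:8]=[C:5]1F`, which bears C5 and C8, and partner B is `[O:6]=[C:2]([O:10][OH:1])C(F)(F)F`, which bears O1, C2, H1, O6 and O10.

Read the drawing with me. Partner A is a six-membered ring with a ketone. C5 bears the fluorine and stands next to the carbonyl carbon, and C8 is the other carbon of the double bond. In partner B the chain runs from C2 through O10 to O1, and O1 bears H1. C2 also carries the trifluoromethyl group and the double bond to O6. As drawn, C8-O1, C5-O1 and H1-O6 form, while O1-H1 and O1-O10 break. The drawn product carries a three-membered ring fused to the six-membered one. On the way, C8-C5 drops to a single bond, O10-C2 rises to a double bond and C2-O6 drops to a single bond.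

Now the reasoning. The forecaster reasoned that the fluorine and the ring ketone should drain the double bond of electron density. That drain was expected to raise the barrier. It argued that the trifluoromethyl group should make the peroxide oxygen strongly electrophilic and that this would pull the barrier back down. The forecaster concluded that the two effects would balance at one stated barrier value. It reasoned that C8 would keep the larger share of the occupied pi orbital, so O1 should stand closer to C8 and farther from C5. The forecaster thought the forming C5-O1 bond should come out a little above the usual value for such transition states. The hydrogen transfer was expected to trail the oxygen transfer, with H1 still essentially on O1 and O1-H1 stretched only slightly. From partial carbon-oxygen bonding with a stretched peroxide bond and a barely started proton shift, the forecaster concluded that the transition state would be central.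

Let us take the climb to begin with. Unless the sentence names something else, read every energy as electronic energy at ωB97M-V/def2-TZVP on geometries from B3LYP-D3(BJ)/def2-SVP in the gas phase and every barrier as measured from the separated molecules. A look at its parts comes from the geometry level: the 1.8 kcal/mol of electronic energy to distort partner A, the 24.9 kcal/mol of electronic energy to distort partner B and the electronic interaction energy of -18.8 kcal/mol between them add up to the barrier of 7.9 kcal/mol in electronic energy above the separated molecules at B3LYP-D3(BJ)/def2-SVP in the gas phase. The reference figure for the climb comes out as a barrier of 20.1 kcal/mol at ωB97M-V/def2-TZVP//B3LYP-D3(BJ)/def2-SVP in the gas phase, in electronic energy, above the separated molecules. The blind forecast of 18.0 kcal/mol for the barrier in electronic energy above the separated molecules at ωB97M-V/def2-TZVP//B3LYP-D3(BJ)/def2-SVP in the gas phase was 2.1 kcal/mol too low. Beyond the saddle point lies a reaction energy of -55.0 kcal/mol at ωB97M-V/def2-TZVP//B3LYP-D3(BJ)/def2-SVP in the gas phase, in electronic energy, between the separate, relaxed molecules of the two sides.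

Now the geometry. In the calculation the path runs in one stage, and the saddle point has a single imaginary frequency of 396i cm-1. The optimised structure has a C8-O1 distance of 2.01 Å at the transition state and a C5-O1 distance of 2.20 Å. The forecast of 2.12 Å for C5-O1 was 0.08 Å too short, which counts as a hit. Turn to the hydrogen, where the bond starts at an O1-H1 distance of 0.99 Å at the reactant end of the path and the saddle point has an O1-H1 distance of 1.01 Å at the transition state. The forecast of 1.06 Å for O1-H1 was 0.05 Å too long, which counts as a hit. The new bond to that hydrogen has an H1-O6 distance of 1.71 Å, against an H1-O6 distance of 0.99 Å at the product end of the path. The peroxide bond starts at an O1-O10 distance of 1.43 Å at the reactant end of the path and stands at an O1-O10 distance of 1.82 Å at the transition state.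

Look next at the motion across the saddle: of the stretching of the several forming and breaking bonds in the imaginary mode, C8-O1 makes up 39%. Of the stretching of the several forming and breaking bonds in the imaginary mode, O1-O10 makes up 33%. As to the sequence, along the path C5-O1 lags behind C8-O1, and along the path H1-O6 and O1-H1 change together.

That leaves the look of the transition state. The charges are IAO charges and the bond orders are of Wiberg's kind, in the IAO basis, at B3LYP-D3(BJ)/def2-SVP. The saddle point has C8-O1 with a bond order of 0.33 at the transition state, C5-O1 with a bond order of 0.21 and O1-O10 with a bond order of 0.52. How far has each bond come? Of the two bonds to the carbons, C8-O1 has made 37% of its change in bond order and C5-O1 has made 23% of its change in bond order. Of the two bonds that break, O1-O10 has made 47% of its change in bond order and O1-H1 has made 2% of its change in bond order. H1-O6 has made 17% of its change in bond order. The several forming and breaking bonds have made 25% of their change in bond order on average. The blind forecast that the transition state would be central does not hold: the saddle point is early.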